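`CC(=O)O/[CH:1]=[CH:7]\[CH:8]=[CH2:3].FC(F)[CH:6]=[O:5]`

Take the ring of six reacting atoms at the saddle point of this step, and walk round it with me: C1, C7, C8, C3, O5 and C6. You can place each of them in the reaction: `CC(=O)O/[CH:1]=[CH:7]\[CH:8]=[CH2:3].FC(F)[CH:6]=[O:5]>>CC(=O)O[C@H:1]1[CH:7]=[CH:8][CH2:3][O:5][C@H:6]1C(F)F`. The step drawn here, read from left to right, is a hetero-Diels-Alder reaction of a diene with a heterodienophile.

What can you read off the structures alone? C1 carries the acetoxy group, and C3 is a methylene end. C6 carries the difluoromethyl group and is double-bonded to O5. Two bonds form, C1-C6 and C3-O5. C6-O5 drops to a single bond. Along the chain, C1-C7 drops to a single bond, C8-C3 drops to a single bond, and C7-C8 rises to a double bond.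

Where do the structures come from? The saddle point and the minima on both sides were optimised at B3LYP-D3(BJ)/def2-SVP, and the transition state is exo, with the difluoromethyl group as the reference group. Every other level in this case is a single point on those geometries. That leaves you two open questions. How high is the barrier at each level? And how far does each number stand from the one at the geometry's own level?

One convention comes in now: energies are given in electronic energy at B3LYP-D3(BJ)/def2-SVP in the gas phase and a barrier is counted from the separated molecules, unless something else is named. For this step, the calculation gives a 21.4 kcal/mol barrier in electronic energy above the separated molecules at B3LYP-D3(BJ)/def2-SVP in the gas phase. What do the single points say? The opening one brings a 29.2 kcal/mol barrier in electronic energy above the separated molecules at B3LYP/6-31G(d)//B3LYP-D3(BJ)/def2-SVP in the gas phase. The next gives you a 24.4 kcal/mol barrier in electronic energy above the separated molecules at PBE0-D3(BJ)/def2-TZVP//B3LYP-D3(BJ)/def2-SVP in the gas phase. Then comes a 27.7 kcal/mol barrier in electronic energy above the separated molecules at M06-2X/def2-TZVP//B3LYP-D3(BJ)/def2-SVP in the gas phase. The final single point yields a 28.2 kcal/mol barrier in electronic energy above the separated molecules at ωB97X-D/6-311+G(d,p)//B3LYP-D3(BJ)/def2-SVP in the gas phase.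

Now look at the two ends of the step. Where does the product stand against the reactants? Start from a reaction energy that comes to -31.5 kcal/mol in electronic energy between the separate, relaxed molecules of the two sides at B3LYP-D3(BJ)/def2-SVP in the gas phase. The single points, in the same order, begin with a reaction energy that comes to -24.8 kcal/mol in electronic energy between the separate, relaxed molecules of the two sides at B3LYP/6-31G(d)//B3LYP-D3(BJ)/def2-SVP in the gas phase. Next you have a reaction energy that comes to -34.0 kcal/mol in electronic energy between the separate, relaxed molecules of the two sides at PBE0-D3(BJ)/def2-TZVP//B3LYP-D3(BJ)/def2-SVP in the gas phase. After that stands a reaction energy that comes to -33.1 kcal/mol in electronic energy between the separate, relaxed molecules of the two sides at M06-2X/def2-TZVP//B3LYP-D3(BJ)/def2-SVP in the gas phase. The series closes with a reaction energy that comes to -31.9 kcal/mol in electronic energy between the separate, relaxed molecules of the two sides at ωB97X-D/6-311+G(d,p)//B3LYP-D3(BJ)/def2-SVP in the gas phase.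

Back to the barrier, then, for the second question. Keep the same order of levels and take them one at a time. With B3LYP-D3(BJ)/def2-SVP as the reference, B3LYP/6-31G(d)//B3LYP-D3(BJ)/def2-SVP gives a barrier, counted from the separated molecules, that is 7.8 kcal/mol higher, in electronic energy in the gas phase. And the next one? With B3LYP-D3(BJ)/def2-SVP as the reference, PBE0-D3(BJ)/def2-TZVP//B3LYP-D3(BJ)/def2-SVP gives a barrier, counted from the separated molecules, that is 3.0 kcal/mol higher, in electronic energy in the gas phase. What about the third? With B3LYP-D3(BJ)/def2-SVP as the reference, M06-2X/def2-TZVP//B3LYP-D3(BJ)/def2-SVP gives a barrier, counted from the separated molecules, that is 6.3 kcal/mol higher, in electronic energy in the gas phase. And the final one? With B3LYP-D3(BJ)/def2-SVP as the reference, ωB97X-D/6-311+G(d,p)//B3LYP-D3(BJ)/def2-SVP gives a barrier, counted from the separated molecules, that is 6.8 kcal/mol higher, in electronic energy in the gas phase.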